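`C/[C:3](=[CH:9]/[CH-:5][N+:2](C1CC1)=[CH2:8])[CH3:6]`

H6-C6 has to break and H6-C8 has to form, and the whole change stands in `C/[C:3](=[CH:9]/[CH-:5][N+:2](C1CC1)=[CH2:8])[CH3:6]>>C[C:3](/[CH:9]=[CH:5]\[N:2](C1CC1)[CH3:8])=[CH2:6]`. As drawn, from left to right, this step is a [1,6] shift of hydrogen from a methyl group, cis to the dipole on the far carbon of the vinyl group, to the methylene end of a vinyl azomethine ylide, giving an N-methyl-1-aminodiene.

The hydrogen H6 leaves C6, the methyl carbon on C3, and arrives at C8, the methylene end on the positively charged N2. The rest of the skeleton changes with it. C6-C3 rises to a double bond, C9-C5 rises to a double bond, C3-C9 drops to a single bond and N2-C8 drops to a single bond. The formal charges on N2 and C5 are gone in the product.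

How high is the saddle point of this shift, and does one number describe it whichever kind of energy is quoted? Where does the path end?

Here the level is ωB97M-V/def2-TZVP//B3LYP-D3(BJ)/def2-SVP in the gas phase, energies are told in electronic energy and a barrier is measured from the reactant at its lowest located minimum, save where something else is named. The shift of H6 has a barrier of 5.9 kcal/mol at ωB97M-V/def2-TZVP//B3LYP-D3(BJ)/def2-SVP in the gas phase, in electronic energy, above the reactant at its lowest located minimum.

What becomes of that height once zero-point energy is counted? With zero-point energy the step has a barrier of 4.3 kcal/mol at ωB97M-V/def2-TZVP//B3LYP-D3(BJ)/def2-SVP in the gas phase, in electronic energy with zero-point energy, above the reactant at its lowest located minimum.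

Enthalpy is the next kind, and here the step shows a barrier of 3.3 kcal/mol at ωB97M-V/def2-TZVP//B3LYP-D3(BJ)/def2-SVP in the gas phase, in enthalpy, above the reactant at its lowest located minimum.

Free energy comes next, first with every vibration treated as harmonic. The step then has a barrier of 5.9 kcal/mol at ωB97M-V/def2-TZVP//B3LYP-D3(BJ)/def2-SVP in the gas phase, in free energy (harmonic, 1 atm), above the reactant at its lowest located minimum. Going from electronic energy to free energy (harmonic, 1 atm) at B3LYP-D3(BJ)/def2-SVP in the gas phase moves the barrier, counted from the reactant at its lowest located minimum, by 0.0 kcal/mol: the two values count as about the same.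

What changes when the low modes are treated after Grimme? This treatment places the entropy of each vibration between that of a harmonic oscillator and that of a free rotor, closer to the rotor the softer the vibration, while every other vibrational term stays harmonic. That treatment leaves the step with a barrier of 5.5 kcal/mol at ωB97M-V/def2-TZVP//B3LYP-D3(BJ)/def2-SVP in the gas phase, in free energy (low modes after Grimme, 1 atm), above the reactant at its lowest located minimum.

Does the standard state touch these values? Harmonic free energy at the other standard state shows a barrier of 5.9 kcal/mol at ωB97M-V/def2-TZVP//B3LYP-D3(BJ)/def2-SVP in the gas phase, in free energy (harmonic, 1 M), above the reactant at its lowest located minimum. With the low modes after Grimme, the same standard state gives a barrier of 5.5 kcal/mol at ωB97M-V/def2-TZVP//B3LYP-D3(BJ)/def2-SVP in the gas phase, in free energy (low modes after Grimme, 1 M), above the reactant at its lowest located minimum.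

Where does the step lead, once the former H6 is bound to C8? The step closes with a -23.3 kcal/mol reaction energy at B3LYP-D3(BJ)/def2-SVP in the gas phase, in electronic energy, between the minima at the two ends of the path. The same two minima show a -28.2 kcal/mol reaction energy at ωB97M-V/def2-TZVP//B3LYP-D3(BJ)/def2-SVP in the gas phase, in electronic energy, between the minima at the two ends of the path.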